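The reaction as drawn is `c1(cn(CCNc2c3ccc(Cl)cc3ncc2)nn1)-c1c(F)cc(cc1)[C:4]#[CH:3].[N-:2]=[N+:1]=[N:6]c1ccc(cc1)OC>>c1(ccc(OC)cc1)-[n:6]1[n:1][n:2][cH:3][c:4]1-c1ccc(c(F)c1)-c1cn(nn1)CCNc1c2c(cc(cc2)Cl)ncc1`. On the alkyne of the substrate, C3 bears a single hydrogen and C4 bears a benzene ring. That ring carries a triazole substituent para to C4 and a fluorine next to the triazole. In the anisyl azide, N6 bears the aryl ring with its para methoxy group, N1 is the central nitrogen, and N2 is the terminal nitrogen with no substituent. The new bonds are C3-N2 and C4-N6. In the product, C4 and N6 are neighbours in the new triazole ring, so the two aryl groups stand on adjacent ring atoms. In kind, the step is a cycloaddition of an azide to a terminal alkyne that gives the 1,5-triazole.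

The forecaster was given the drawings, the changing bonds, the method and the questions, and no number. The forecaster reasoned that the barrier would come mainly from the energy needed to bend the azide and the alkyne. It judged that neither aryl group could reduce that cost much. The forecaster thought the methoxy group would make the azide slightly more electron rich. It expected the fluorine and triazole substituents to make the alkyne slightly more electron poor, for a small benefit. It expected a penalty from the two aryl groups coming close together at the forming ring. The forecaster assumed that attraction between the large aromatic partners in the reactants would add to the barrier. The forecaster reasoned that C3 would be the more exposed and more nucleophilic alkyne end, since bonding there would leave positive character on C4 for the aryl ring to stabilise. It expected N2 to be the more accessible end of the azide. It expected C3-N2 to be the shorter forming bond at the saddle point. It expected C4-N6 to be the longer one, since both of its atoms would bear aryl groups. Behind both energies and geometries stands a neural network potential named OrbMol v2. The potential imitates ωB97M-V/def2-TZVPD. A small network taught on related steps at the potential's target DFT level corrected geometries and energies alike.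

Now the transition state. The saddle point shows 2.09 Å for C3-N2 and 2.17 Å for C4-N6. On C3-N2, the guess of 1.97 Å for C3-N2 is 0.12 Å shorter than the calculated value. The guess of 2.27 Å for C4-N6 is 0.10 Å longer than the calculated value.

How far have the bonds changed in this structure? GFN2-xTB gave charges and Wiberg bond orders. The structure has C3-N2 with a bond order of 0.31 in the transition state and C4-N6 with a bond order of 0.21. Between the alkyne carbons it has C3-C4 with a bond order of 2.52. Along the azide chain it has N6-N1 with a bond order of 1.45 and N1-N2 with a bond order of 2.06.

Next, the height of the step. Gas-phase electronic energy is meant, counted from the complex of both partners. The calculation yields a barrier that comes to 31.7 kcal/mol. The blind forecast of 23.0 kcal/mol for the barrier lies 8.7 kcal/mol under the calculated value. The start is one located arrangement of the partners, in one conformer, which need not be the lowest.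

The triazole ring of the product has C3-N2 measuring 1.36 Å at the path's product end and C4-N6 measuring 1.36 Å at the path's end. The step as a whole has an energy change of -57.7 kcal/mol from one end of the path to the other.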